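Which bonds change in the step `Br[c:4]1[cH:2][cH:9]o[cH:8]1.CC1(C)CC(C)(C)[C:6]1=[S:5]>>CC1(C)CC(C)(C)[C:6]12[C@@H:8]1O[C@@H:9]([CH:2]=[C:4]1Br)[S:5]2`, and what barrier does the calculation give for it?

The bromine on C4 of the furan `Br[c:4]1[cH:2][cH:9]o[cH:8]1` stands next to the reacting atom C8, and the other reacting atom, C9, has the unsubstituted C2 as its carbon neighbour. C8 and C9 each bear one hydrogen and each is bonded to the ring oxygen. In the thioketone `CC1(C)CC(C)(C)[C:6]1=[S:5]`, the reacting carbon C6 is double-bonded to S5 and belongs to a four-membered carbocycle. Both ring neighbours of C6 carry two methyl groups, and the fourth ring member is a methylene group. As drawn, from left to right, this step is a hetero-Diels-Alder reaction of a diene with a thiocarbonyl compound.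

The furan is the diene, with C8 and C9 as its ends, and C6 and S5 are the two atoms that add across them. Two bonds form: C8-C6, at the end next to the bromine, and C9-S5. Within the furan, C8-C4 and C2-C9 drop to single bonds and C4-C2 rises to a double bond, while C6-S5 drops to a single bond. The product `CC1(C)CC(C)(C)[C:6]12[S:5][C@@H:9]1[CH:2]=[C:4](Br)[C@H:8]2O1` has a new six-membered ring of C8, C4, C2, C9, S5 and C6, with the oxygen now a one-atom bridge between C8 and C9. C8 now bears hydrogen, oxygen, C4 and C6, and C9 bears hydrogen, oxygen, C2 and S5. C6 is a spiro centre shared by the new ring and the four-membered ring, and S5 links C6 to C9.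

On geometries from B3LYP-D3(BJ)/def2-SVP throughout: electronic energies in the gas phase, with barriers from the separated molecules. Between B3LYP-D3(BJ)/def2-SVP and ωB97M-V/def2-TZVP this step's barrier moves by +4.1 kcal/mol: from 14.9 kcal/mol to 19.0 kcal/mol. The moves of 148 steps computed alike in its class have the median +6.1 kcal/mol; between +3.9 kcal/mol and +7.2 kcal/mol fall eight of ten moves: this step lies inside that span. The class's median added to the barrier at B3LYP-D3(BJ)/def2-SVP estimates the barrier at ωB97M-V/def2-TZVP for a next step computed alike, 2.2 kcal/mol being the allowance: of the steps counted, eight of ten or more bear that out. By themselves this step's two barriers differ by 4.1 kcal/mol; the median puts the sum at 21.0 kcal/mol, a distance of 2.0 kcal/mol: within the allowance. The 148 steps counted include this step.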